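What barrier does the step `COC(=O)c1ccc([C:8]2=[CH:5][CH2:9][S:2][CH:4]=[CH:1]2)cc1>>COC(=O)c1ccc(/[C:8]([CH:5]=[CH2:9])=[CH:1]/[CH:4]=[S:2])cc1` have, and how far does that number differ from one level of theory to another?

One bond has to be broken, S2-C9, and no bond has to be made between atoms that stand apart in the reactant. The reactant holds a six-membered ring of S2, C9, C5, C8, C1 and C4. C9 is its saturated carbon, joined to S2 and C5, and the aryl group with the ester group stands on C8. The ring also holds two double bonds, C5-C8 and C1-C4. In the same step C5-C8 drops to a single bond, and so does C1-C4. S2-C4 rises to a double bond, as do C9-C5 and C8-C1. The step drawn here, read from left to right, is a six-electron ring opening of a 2H-thiopyran, in which the bond from sulfur to the saturated ring carbon breaks, to an open-chain thiocarbonyl compound with a cis middle double bond.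

How high is the saddle point of this step, and what does each level make of it? The saddle point and the minima on both sides were optimised at B3LYP-D3(BJ)/def2-SVP in the gas phase, and every other level here is a single point on those geometries. What follows is electronic energy at B3LYP-D3(BJ)/def2-SVP in the gas phase wherever nothing else is named, with each barrier counted from the reactant at its lowest located minimum. For the geometry's own level, the calculation finds a 23.0 kcal/mol barrier in electronic energy above the reactant at its lowest located minimum at B3LYP-D3(BJ)/def2-SVP in the gas phase. The first single point gives a 23.1 kcal/mol barrier in electronic energy above the reactant at its lowest located minimum at B3LYP/def2-SVP//B3LYP-D3(BJ)/def2-SVP in the gas phase. The second gives a 27.4 kcal/mol barrier in electronic energy above the reactant at its lowest located minimum at PBE0-D3(BJ)/def2-SVP//B3LYP-D3(BJ)/def2-SVP in the gas phase. The third gives a 29.3 kcal/mol barrier in electronic energy above the reactant at its lowest located minimum at ωB97X-D/def2-SVP//B3LYP-D3(BJ)/def2-SVP in the gas phase. The last level carries another basis set, and it yields a 28.7 kcal/mol barrier in electronic energy above the reactant at its lowest located minimum at M06-2X/6-311+G(d,p)//B3LYP-D3(BJ)/def2-SVP in the gas phase.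

Now the energy gap between the two ends of the step, with the levels in the same order. The series opens with a reaction energy in electronic energy between the separate, relaxed molecules of the two sides at B3LYP-D3(BJ)/def2-SVP in the gas phase that comes to 14.7 kcal/mol. Next stands a reaction energy in electronic energy between the separate, relaxed molecules of the two sides at B3LYP/def2-SVP//B3LYP-D3(BJ)/def2-SVP in the gas phase that comes to 13.4 kcal/mol. The third entry is a reaction energy in electronic energy between the separate, relaxed molecules of the two sides at PBE0-D3(BJ)/def2-SVP//B3LYP-D3(BJ)/def2-SVP in the gas phase that comes to 19.9 kcal/mol. The fourth is a reaction energy in electronic energy between the separate, relaxed molecules of the two sides at ωB97X-D/def2-SVP//B3LYP-D3(BJ)/def2-SVP in the gas phase that comes to 18.8 kcal/mol. The series closes with a reaction energy in electronic energy between the separate, relaxed molecules of the two sides at M06-2X/6-311+G(d,p)//B3LYP-D3(BJ)/def2-SVP in the gas phase that comes to 17.5 kcal/mol.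

What separates each barrier from the one at the geometry's own level? The dispersion term comes up for the first pair of levels. At B3LYP-D3(BJ)/def2-SVP, in electronic energy, the D3(BJ) dispersion term moves the barrier, counted from the reactant at its lowest located minimum, by 0.1 kcal/mol, which counts as about the same. For the next level in the series, in electronic energy in the gas phase, the change from B3LYP-D3(BJ)/def2-SVP to PBE0-D3(BJ)/def2-SVP//B3LYP-D3(BJ)/def2-SVP raises the barrier, counted from the reactant at its lowest located minimum, by 4.4 kcal/mol. For the one after it, in electronic energy in the gas phase, the change from B3LYP-D3(BJ)/def2-SVP to ωB97X-D/def2-SVP//B3LYP-D3(BJ)/def2-SVP raises the barrier, counted from the reactant at its lowest located minimum, by 6.3 kcal/mol. Finally, for the level with the other basis set, in electronic energy in the gas phase, the change from B3LYP-D3(BJ)/def2-SVP to M06-2X/6-311+G(d,p)//B3LYP-D3(BJ)/def2-SVP raises the barrier, counted from the reactant at its lowest located minimum, by 5.7 kcal/mol.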